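`C/[C:1](O)=[C:3](\N)[CH:8]=[O:2]`

C1-C8 and C3-O2 are the bonds to be made in `C/[C:1](O)=[C:3](\N)[CH:8]=[O:2]>>C[C:1]1(O)[CH:8]2[O:2][C:3]21N`. In this step a carbon-carbon bond forms, a carbon-oxygen bond forms, a carbon-carbon double bond becomes a single bond and a carbon-oxygen double bond becomes a single bond; the steps of its class, steps that start from one molecule, taken from a public data set and computed anew, all share this pattern of bonds between the same elements. For the class it counts which bonds change and which of them share an atom, nothing else in the molecule; no member has more than 9 non-hydrogen atoms. The reactant is an open chain built around the double bond between C1 and C3. C1 carries a methyl group and a hydroxyl group. C3 carries an amino group and the aldehyde carbon C8, which bears one hydrogen and a double bond to O2. As drawn, the methyl and amino groups stand on one side of the carbon-carbon double bond, and the hydroxyl group and C8 stand on the other. No bond breaks outright in this step: C1-C3 drops to a single bond and C8-O2 drops to a single bond. Each new bond joins an end of one double bond to an end of the other: C1 bonds to the aldehyde carbon C8, and C3 bonds to the aldehyde oxygen O2. The product has two three-membered rings that share C3 and C8: a carbon ring of C1, C3 and C8, and an oxirane ring of C3, C8 and O2. C1 now bears the methyl and hydroxyl groups and two ring carbons, C3 bears the amino group, O2 and two ring carbons, and C8 bears its hydrogen, O2 and two ring carbons. Electronic energies in the gas phase, barriers from the minimum at the reactant end of the path; both levels on geometries from B3LYP-D3(BJ)/def2-SVP. At B3LYP-D3(BJ)/def2-SVP this step's barrier is 80.7 kcal/mol, at ωB97M-V/def2-TZVP 78.2 kcal/mol: a move by -2.5 kcal/mol. Over 118 steps of the class, computed alike, that change has a median of -2.7 kcal/mol; its middle eight tenths run from -4.7 kcal/mol to -1.2 kcal/mol: this step lies inside that span. The barrier at ωB97M-V/def2-TZVP of a next step computed alike is estimated by its barrier at B3LYP-D3(BJ)/def2-SVP with the class's median added, give or take 2.0 kcal/mol: the sum lay that near in eight of ten or more of the steps counted. If nothing is added, this step's barrier at B3LYP-D3(BJ)/def2-SVP is 2.5 kcal/mol off the one at ωB97M-V/def2-TZVP; the class's median added gives a sum of 78.0 kcal/mol, 0.2 kcal/mol away: within the allowance. This step is one of the 118 steps counted.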